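`O=[C:2]=[C:6](F)F.CC(C)C[C:5]#[C:4]C(F)(F)F`

Two bonds have to be made in this step, C6-C5 and C2-C4, and no bond is drawn as breaking. The reaction as drawn is `O=[C:2]=[C:6](F)F.CC(C)C[C:5]#[C:4]C(F)(F)F>>CC(C)C[C:5]1=[C:4](C(F)(F)F)[C:2](=O)[C:6]1(F)F`. The step drawn here, read from left to right, is a [2+2] cycloaddition of a ketene with an alkyne to a cyclobutenone. In the ketene `O=[C:2]=[C:6](F)F` the central carbon C2 carries the oxygen and is doubly bonded to C6, and C6 carries two fluorine atoms. In the alkyne `CC(C)C[C:5]#[C:4]C(F)(F)F` the triple bond C4-C5 lies between two different groups: C4 carries the trifluoromethyl group, and C5 carries the isobutyl group. The drawn product `CC(C)C[C:5]1=[C:4](C(F)(F)F)[C:2](=O)[C:6]1(F)F` contains a four-membered ring. Its ring atoms are C2, C4, C5 and C6, with the oxygen on C2 as a carbonyl group, the two fluorine atoms on C6, the trifluoromethyl group on C4 and the isobutyl group on C5. C2 is joined to C4 and C6 to C5, so the carbonyl carbon ends up next to the carbon with the trifluoromethyl group. C6-C2 drops to a single bond. C4-C5, a triple bond in the alkyne, stands as a double bond in the ring.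

The drawing leaves open the course of the step along its path. Two conventions apply from here on. The setting, unless another is named: electronic energy, B3LYP-D3(BJ)/def2-SVP, the gas phase, with a barrier measured from the complex of the two partners. By bond order is meant the Wiberg bond order in the IAO basis, by charge the IAO charge.

Where does the transition state lie? The transition state is reached at 13% of the stretch of the path in which the bonds change. The pairs of atoms to look at there are C2 with C4 and C6 with C5. Once 13% of the stretch of the path in which the bonds change lies behind, the electronic energy at B3LYP-D3(BJ)/def2-SVP in the gas phase has come to 8.1 kcal/mol above the complex of the two partners; C6-C5 measures 2.86 Å (bond order 0.07), C2-C4 measures 2.01 Å (0.31). How high is the climb? The calculation finds a barrier that comes to 8.1 kcal/mol in electronic energy above the complex of the two partners at B3LYP-D3(BJ)/def2-SVP in the gas phase. A second functional and basis give a barrier that comes to 11.3 kcal/mol in electronic energy above the complex of the two partners at ωB97M-V/def2-TZVP//B3LYP-D3(BJ)/def2-SVP in the gas phase.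

The two new bonds are C6-C5 and C2-C4. Which of them has come further at the transition state? At the transition state, C6-C5 is less advanced than C2-C4. And how far have the two forming bonds come there on average? The two forming bonds have made 19% of their change in bond order at the transition state, on average: by that measure (under 40% early, over 60% late) it is early; where it lies on the way, in per cent of the stretch, is another measure. Do C2-C4 and C6-C5 change together along the path, or one after the other? Along the path C2-C4 changes before C6-C5. The path runs in two stages through a single transition state, with no minimum between them. At what point of the stretch has each bond made half of its change? C2-C4 has made half of its change by 19% of the stretch of the path in which the bonds change, and C6-C5 has made half of its change by 67% of that stretch.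

The bond to look at now is C6-C5, with C2-C4 beside it. Once 75% of the stretch of the path in which the bonds change lies behind, the electronic energy at B3LYP-D3(BJ)/def2-SVP in the gas phase has come to 10.8 kcal/mol below the complex of the two partners; C6-C5 measures 2.07 Å (bond order 0.59), C2-C4 measures 1.52 Å (0.89). From the point at 75% of that stretch the energy has 58.8 kcal/mol yet to fall to the minimum at the product end of the path. The calculation assigns the step a -69.6 kcal/mol reaction energy in electronic energy between the minima at the two ends of the path at B3LYP-D3(BJ)/def2-SVP in the gas phase.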